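In the oxoketene `Fc1cc(F)cc([C:1]([CH:3]=[C:8]=[O:7])=[O:4])c1`, the carbonyl carbon C1 carries a phenyl ring with a fluorine atom at each meta position, and its carbonyl oxygen is O4. Next to C1 stands C3, which bears one hydrogen and is doubly bonded to C8; C8 is in turn doubly bonded to O7 and has no other substituent. The second molecule, `C[CH:6]=[O:2]`, is acetaldehyde: its carbonyl carbon C6 carries a methyl group and a hydrogen, and its carbonyl oxygen is O2. The reaction as drawn is `Fc1cc(F)cc([C:1]([CH:3]=[C:8]=[O:7])=[O:4])c1.C[CH:6]=[O:2]>>C[C@H:6]1[O:4][C:1](c2cc(F)cc(F)c2)=[CH:3][C:8](=[O:7])[O:2]1`. As drawn, from left to right, this step is a [4+2] cycloaddition of an alpha-oxoketene with a carbonyl compound to a 1,3-dioxin-4-one.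

The chain O4, C1, C3 and C8 comes from the oxoketene, and the pair C6 and O2 comes from the aldehyde. Two bonds form: O4-C6 joins the ketone oxygen to the aldehyde carbon, and C8-O2 joins the central ketene carbon to the aldehyde oxygen. O4-C1 drops to a single bond, C3-C8 drops to a single bond, and C6-O2 drops to a single bond. C1-C3 rises to a double bond. The bond between C8 and O7 is drawn double in both reactant and product. The fluorinated ring and the methyl group take part in no drawn bond change.

The product holds a new six-membered ring, with O4, C1, C3, C8, O2 and C6 in that sequence around it. C1 now bears the difluorophenyl ring and a double bond to C3, C8 is the carbonyl carbon of the ring, and C6, bonded to two ring oxygens, is a stereocentre, drawn as one enantiomer.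

Geometries from B3LYP-D3(BJ)/def2-SVP; on them electronic energies in the gas phase, barriers from the complex of the two partners. Counted from the separated molecules this step's barrier at B3LYP-D3(BJ)/def2-SVP is negative, -3.1 kcal/mol: the two first bind to a complex 7.6 kcal/mol below them, and the saddle point still lies below where they started; so the barriers here count from that complex. The depth of the complex is no sharp number here: in a double-zeta basis close partners borrow each other's basis functions, and that lowers both the complex and the transition state by a few kcal/mol against the separated molecules. This step's barrier reads 4.5 kcal/mol at B3LYP-D3(BJ)/def2-SVP and 7.7 kcal/mol at ωB97M-V/def2-TZVP, a move by +3.2 kcal/mol. Among the 248 steps of its class computed alike the median move is +3.2 kcal/mol; between +2.1 kcal/mol and +3.8 kcal/mol lie eight of ten: this step lies inside that span. A next step of this class computed alike: its barrier at B3LYP-D3(BJ)/def2-SVP plus the class's median, give or take 1.1 kcal/mol, is what to expect at ωB97M-V/def2-TZVP: it held in eight of ten or more of these steps. On this step itself 4.5 kcal/mol with the median added gives 7.7 kcal/mol, 0.0 kcal/mol from the 7.7 kcal/mol at ωB97M-V/def2-TZVP: within that allowance; taken as it is, the barrier at B3LYP-D3(BJ)/def2-SVP misses that at ωB97M-V/def2-TZVP by 3.2 kcal/mol; this step is itself among the 248 steps counted.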